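`CC[S@:5](=O)[O:9][CH2:1][CH:7]=[C:6](C)C`

Bonds first: the one to make is C6-S5 and the one to break is C1-O9, both read off the step as drawn: `CC[S@:5](=O)[O:9][CH2:1][CH:7]=[C:6](C)C>>CC[S@:5](=O)(=[O:9])[C:6](C)(C)[CH:7]=[CH2:1]`. As drawn, from left to right, this step is a [2,3] rearrangement of an allyl sulfinate to an allyl sulfone.

The reactant is an open-chain molecule. S5 carries an ethyl group, a doubly bonded oxygen that has no label, and O9, which is singly bonded to S5 and to C1. C1 is a methylene carbon joined to C7, a carbon with one hydrogen. C7 is double-bonded to C6, which holds two methyl groups. S5, O9, C1, C7 and C6 make an unbroken chain of five atoms, with S5 and C6 at its two ends.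

The product is a sulfone. S5 has four substituents: the ethyl group, two doubly bonded oxygens, one of them O9, and C6. C6-S5 joins the two ends of that chain. O9 has S5 as its one partner, and O9-S5 is drawn double. C6 holds its two methyl groups along with S5 and C7. C6-C7 is drawn single on this side and C7-C1 is drawn double, which makes a vinyl group with C1 as its methylene end.

The energies are electronic, in the gas phase; one set of geometries, optimised at B3LYP-D3(BJ)/def2-SVP, serves both levels; reaction energies are differences between the reactant and the product, each at its lowest located minimum. This step's reaction energy is 3.3 kcal/mol at B3LYP-D3(BJ)/def2-SVP and -9.1 kcal/mol at B3LYP-D3(BJ)/def2-TZVP, a shift of -12.4 kcal/mol; the reaction energy's sign turns between the two levels. Within the class, over 97 counted steps, the median shift is -14.5 kcal/mol and eight of ten fall between -15.4 kcal/mol and -13.2 kcal/mol; this step, one of those counted, lies over that span. For a further step of this class, its reaction energy at B3LYP-D3(BJ)/def2-SVP less 14.5 kcal/mol stands for the one at B3LYP-D3(BJ)/def2-TZVP; the margin is 1.3 kcal/mol (how far the span above reaches from its median); what the margin covers is the shift's spread among the counted steps, not the error of either level. This step by the rule: 3.3 kcal/mol less 14.5 kcal/mol comes to -11.2 kcal/mol, where B3LYP-D3(BJ)/def2-TZVP gives -9.1 kcal/mol, 2.1 kcal/mol away, outside the margin.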